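Two bonds have to be made in `C[CH:4]=[C:8](O)O.C[C:1](C)=[CH2:6]>>C[CH:4]1[C:8](O)(O)[CH2:6][C:1]1(C)C`, C1-C4 and C6-C8, and none has to be broken outright. C1-C6 and C8-C4 each drop to a single bond. In the drawing, C8 carries two hydroxyl groups and C4 a methyl group, while C1 carries two methyl groups and C6 is a methylene end. The new connections join the methylene end to the carbon with the hydroxyl groups, and the carbon with one methyl group to the carbon with two. The product is a four-membered carbocycle in which both hydroxyl groups stay on C8. The saddle point and the minima on both sides were optimised at B3LYP-D3(BJ)/def2-SVP, and at that saddle point the reacting atoms form a ring of four atoms. How high does the saddle point stand above the separated molecules, and how far does that number differ from one level of theory to another on this one set of geometries? What does the dispersion term contribute? What follows is electronic energy at B3LYP-D3(BJ)/def2-SVP in the gas phase wherever nothing else is named, with each barrier counted from the separated molecules. The calculation gives a barrier in electronic energy above the separated molecules at B3LYP-D3(BJ)/def2-SVP in the gas phase that comes to 57.1 kcal/mol. A single point on those geometries, with the dispersion term left out, returns a barrier in electronic energy above the separated molecules at B3LYP/def2-SVP//B3LYP-D3(BJ)/def2-SVP in the gas phase that comes to 66.4 kcal/mol. At B3LYP-D3(BJ)/def2-SVP, in electronic energy, the D3(BJ) dispersion term lowers the barrier, counted from the separated molecules, by 9.3 kcal/mol. The third level replaces both functional and basis set, and its single point on the same geometries delivers a barrier in electronic energy above the separated molecules at ωB97M-V/def2-TZVP//B3LYP-D3(BJ)/def2-SVP in the gas phase that comes to 61.7 kcal/mol. Going from B3LYP-D3(BJ)/def2-SVP to ωB97M-V/def2-TZVP//B3LYP-D3(BJ)/def2-SVP, in electronic energy in the gas phase, raises the barrier, counted from the separated molecules, by 4.7 kcal/mol.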